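`N#CC[C:7](CC#N)=[S+:1][O-:9].FC(F)(F)C[C:8]#[CH:3]>>N#CC[C:7]1(CC#N)[S:1][O:9][C:8](CC(F)(F)F)=[CH:3]1`

`N#CC[C:7](CC#N)=[S+:1][O-:9].c1coc(C[C:8]#[CH:3])n1>>N#CC[C:7]1(CC#N)[S:1][O:9][C:8](Cc2ncco2)=[CH:3]1`

As drawn, from left to right, either reaction is a 1,3-dipolar cycloaddition of a sulfine (a thiocarbonyl oxide) to an alkyne.

Both reactions start from the same sulfine: the sulfur S1 is doubly bonded to C7 and singly bonded to O9, with the formal positive charge on S1 and the formal negative charge on O9. C7 also bears two cyanomethyl groups, which stay in place as drawn. The partner in both reactions is a terminal alkyne: C3 is the end carbon, bearing its hydrogen, and C8 is the inner carbon, bearing a methylene group. Two bonds form, C7-C3 and O9-C8, and the three sulfine atoms and the two alkyne carbons close up into one ring. In that ring C7-S1 drops to a single bond and C3-C8 drops to a double bond. No bond is drawn as breaking.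

The one change sits on that methylene. In the trifluoromethyl member the methylene carries a trifluoromethyl group, three fluorines on one carbon. In the oxazol-2-yl member it carries an oxazole ring, a five-membered ring with one oxygen and one nitrogen, joined through the carbon between those two atoms. The group stands on no reacting atom: the methylene lies between it and C8. Each product is a neutral five-membered ring, running S1, O9, C8, C3, C7 and back to S1, with both cyanomethyl groups on C7 and the methylene and its group on C8.

Either member's barrier starts from the separated molecules; two barriers that lie 1.0 kcal/mol or less apart count as too close to call; one set of geometries, from the gas phase, serves both media; the barriers are given in electronic energy, all of them at B3LYP-D3(BJ)/def2-SVP. In the gas phase the barrier is 10.2 kcal/mol for the trifluoromethyl member and 6.9 kcal/mol for the oxazol-2-yl member: the oxazol-2-yl member has the lower barrier, by 3.3 kcal/mol. The trifluoromethyl member comes to a barrier of 13.4 kcal/mol in a conductor-like polarizable continuum model of acetonitrile, the oxazol-2-yl member to one of 12.4 kcal/mol; at 1.0 kcal/mol apart the two are too close to call. Going from the gas phase to the conductor-like model of acetonitrile, the barrier of the trifluoromethyl member moves by +3.2 kcal/mol, that of the oxazol-2-yl member by +5.5 kcal/mol; the gap between the two, counted as the oxazol-2-yl member's barrier less the trifluoromethyl member's, changes from -3.3 kcal/mol to -1.0 kcal/mol, by 2.3 kcal/mol. With 562 pairs of 457 reactions of this class counted, the same change of medium moves a barrier by 3.0 kcal/mol in the median and a pair's gap by 0.4 kcal/mol, sizes without sign; eight of ten gaps move by 1.0 kcal/mol or less; the order that is called in the gas phase, in 276 pairs, stands in the conductor-like model of acetonitrile in 221, is turned round in 1 and is too close to call in 54; this pair is among those counted. Turning to a further pair of the class, carry the gap over from the gas phase to the conductor-like model of acetonitrile unchanged and allow 1.0 kcal/mol, which covers eight cases of ten; a barrier by itself moves by 3.0 kcal/mol in the median, at least twice as far as a gap (0.4 kcal/mol); these numbers are on the change of medium alone, not on how true the continuum model is. Worked on this pair: a move of 2.3 kcal/mol, beyond the allowance of 1.0 kcal/mol; the oxazol-2-yl member has the lower barrier in the gas phase; in the conductor-like model of acetonitrile the two are too close to call.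

How often such an estimate holds was counted on some computed cases of the class; for further cases it may hold less often.

Oxidised sulfur needs a larger basis than def2-SVP. With the geometries unchanged, a better level, ωB97M-V/def2-TZVP, gives gas-phase barriers of 19.9 kcal/mol for the trifluoromethyl member and 17.5 kcal/mol for the oxazol-2-yl member.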